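You have an isopropyl group on one reacting carbon, two methyl groups on a second and a cyanomethyl group on a third: here is the drawing, `CC(C)/[CH:7]=[S+:9]/[O-:8].C[C:1](C)=[CH:2]CC#N>>CC(C)[C@H:7]1[S:9][O:8][C:1](C)(C)[C@H:2]1CC#N`. As drawn, from left to right, this step is a 1,3-dipolar cycloaddition of a sulfine (a thiocarbonyl oxide) to an alkene. This sulfine has two forms, and this step starts from the one with the larger group on carbon across from the oxygen; its barrier and reaction energy count from that form alone. Which carbon is which? C7, in the sulfine `CC(C)/[CH:7]=[S+:9]/[O-:8]`, bears the isopropyl group and a hydrogen, and a double bond joins it to S9. S9 has the formal positive charge, and O8, bonded to it, has the formal negative one. In the alkene `C[C:1](C)=[CH:2]CC#N`, C1 bears the two methyl groups, and C2 bears the cyanomethyl group and a hydrogen. Which bonds change? C7-C2 forms, and O8-C1 forms. C7-S9 drops to a single bond, and C2-C1 drops to a single bond. And the product? It is `CC(C)[C@H:7]1[S:9][O:8][C:1](C)(C)[C@H:2]1CC#N`, a five-membered ring that runs C7, S9, O8, C1, C2. The formal charges on S9 and O8 are gone, and C7 and C2 are drawn as stereocentres. The level is B3LYP-D3(BJ)/def2-SVP throughout, and the kind of energy is electronic; the geometries are those optimised in the gas phase, and a solvent model enters by single-point energies on them; every barrier is taken from the separated molecules. In the gas phase this step's barrier is 5.8 kcal/mol; in a conductor-like polarizable continuum model of toluene it is 7.1 kcal/mol; that makes a shift of +1.3 kcal/mol. In the class as counted, 492 steps, this change of medium moves the barrier by +1.3 kcal/mol in the median; +0.7 kcal/mol to +1.9 kcal/mol covers eight of ten steps; this step, itself counted, lies within that span. If a further step of this class is in question, the class's rule gives that step's barrier in the conductor-like model of toluene as the one in the gas phase plus 1.3 kcal/mol, in most cases within 0.6 kcal/mol (so far does the span reach from its median); the margin is on the shift alone, not on how true the continuum model is. Put to this step, the rule gives 5.8 kcal/mol plus 1.3 kcal/mol, or 7.1 kcal/mol: to the tenth the barrier computed in the conductor-like model of toluene; with nothing added the gap would be 1.3 kcal/mol.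

How often such an estimate holds was counted on some computed cases of the class; for further cases it may hold less often.

Oxidised sulfur needs a larger basis than def2-SVP. With the geometries unchanged, a better level, ωB97M-V/def2-TZVP, gives this step a gas-phase barrier of 16.9 kcal/mol.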